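Notes for later, reading the drawing before anything else: `CN(C)[C@H]1C[C@@H:8]2[C:4](=O)[O:1][C@H:6]1[CH:9]=[CH:5]2>>O=[C:4]=[O:1].CN(C)[C@H]1C[CH:8]=[CH:5][CH:9]=[CH:6]1`.

C8 carries the carbonyl carbon C4, the alkene carbon C5 and a ring methylene group. C6 carries the ring oxygen O1, the alkene carbon C9 and the ring carbon that holds the dimethylamino group. So the ester group, C4 with its carbonyl oxygen plus O1, spans C8 and C6 as one bridge, the double bond between C5 and C9 spans them as a second bridge, and the methylene group with the amine-bearing carbon forms the third. C8 and C6 are the two bridgeheads, each with one hydrogen. The dimethylamino group stands next to C6, with the methylene group between its carbon and C8.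

As drawn, from left to right, this step is a retro-Diels-Alder loss of carbon dioxide from the bicyclic adduct of a 2-pyrone and an alkene.

Reading the two sides against each other, C8-C4 and C6-O1 are the two bonds that break. C4 leaves with both its oxygens as carbon dioxide. C8-C5 rises to a double bond, C9-C6 rises to a double bond, C5-C9 drops to a single bond and O1-C4 rises to a double bond. The remaining ring holds the two double bonds in a row, C8-C5 and C9-C6, joined through C5-C9, and the methylene group and the dimethylamino carbon stay where they were, outside the bonds that change.

What the drawing leaves open is height and timing. Convention for these notes: read every energy as electronic energy at B3LYP-D3(BJ)/def2-SVP in the gas phase unless the sentence names something else, and every barrier as measured from the minimum at the reactant end of the path. One more convention: bond orders are Wiberg bond orders in the IAO basis. The path runs in one stage.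

For C8-C4 and C6-O1 on the climb, the point at 51% of the stretch of the path in which the bonds change has an electronic energy at B3LYP-D3(BJ)/def2-SVP in the gas phase of 33.0 kcal/mol above the minimum at the reactant end of the path, with 1.77 Å for C8-C4 (bond order 0.60), 2.19 Å for C6-O1 (0.28).

Where does the transition state lie? The transition state comes at 52% of the stretch of the path in which the bonds change.

How high is that saddle point? The path's own barrier comes out as a 33.1 kcal/mol barrier at B3LYP-D3(BJ)/def2-SVP in the gas phase, in electronic energy, above the minimum at the reactant end of the path. Beside it stands a 39.9 kcal/mol barrier at ωB97M-V/def2-TZVP//B3LYP-D3(BJ)/def2-SVP in the gas phase, in electronic energy, above the minimum at the reactant end of the path.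

Do the two bonds break together, or one after the other? Along the path C8-C4 lags behind C6-O1.

How does that look for each bond on its own? C6-O1 has made half of its change by 39% of the stretch of the path in which the bonds change, and C8-C4 has made half of its change by 60% of that stretch.

And how far have the two breaking bonds come at the transition state? Early or late is judged here by the bond orders: on average the two breaking bonds have come 55% of their way at the transition state (early under 40%, late over 60%), which makes it central; the place on the way, in per cent of the stretch, is a second measure.

Back to C8-C4 and C6-O1 on the other side of the saddle point: the point at 77% of the stretch of the path in which the bonds change has an electronic energy at B3LYP-D3(BJ)/def2-SVP in the gas phase of 25.0 kcal/mol above the minimum at the reactant end of the path, with 2.10 Å for C8-C4 (bond order 0.23), 2.36 Å for C6-O1 (0.07).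

At 77% of that stretch the path is not yet at its end: the energy there lies 30.2 kcal/mol above the minimum at the product end of the path. For the whole step the calculation gives a -5.2 kcal/mol reaction energy at B3LYP-D3(BJ)/def2-SVP in the gas phase, in electronic energy, between the minima at the two ends of the path.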